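`Clc1ccc([C@@:4]23[CH:9]=[CH:8][C@@H:11]([CH:7]=[CH:10]2)[CH2:5][CH2:6]3)cc1`

A para-chlorophenyl group sits on C4 and a hydrogen on C11, while C5 and C6 are methylene carbons bonded to each other, in the step `Clc1ccc([C@@:4]23[CH:9]=[CH:8][C@@H:11]([CH:7]=[CH:10]2)[CH2:5][CH2:6]3)cc1>>Clc1ccc(-[c:4]2[cH:9][cH:8][cH:11][cH:7][cH:10]2)cc1.[CH2:5]=[CH2:6]`.

The step drawn here, read from left to right, is a retro-Diels-Alder loss of an alkene from a bicyclooctadiene to an arene.

What is the molecule on the left? It is a bicycle whose two bridgeheads are C4 and C11, and three bridges run between them. One bridge passes through C9 and C8, which share a double bond. Another passes through C10 and C7, which also share a double bond. The third passes through C6 and C5, which share a single bond.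

What stands on the right? There are two molecules. One is a biphenyl with chlorine at a para position of one ring. Its other ring is a benzene ring made of C4, C9, C8, C11, C7 and C10, and C4 is the carbon that links the two rings. The second molecule is ethene, made of C5 and C6.

Which bonds are gone? C4-C6 breaks and C11-C5 breaks. With both lost, the bridge of C5 and C6 stands apart as its own molecule.

Which bonds are new? No bond on the right joins two atoms that were unbonded on the left. C5-C6 rises to a double bond. C4-C9, C4-C10, C8-C11 and C11-C7, drawn single on the left, gain double-bond character in the benzene ring. C9-C8 and C7-C10, drawn double on the left, are bonds of that same ring on the right.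

Reaction energies are differences between the separate, relaxed molecules of the two sides; all energies are electronic energies in the gas phase; the geometries come from B3LYP-D3(BJ)/def2-SVP and stay the same at both levels. For this step the calculation gives a reaction energy of -5.4 kcal/mol at M06-2X/def2-TZVP and of -1.9 kcal/mol at ωB97M-V/def2-TZVP, a shift of +3.5 kcal/mol. Within the class, over 149 counted steps, the median shift is +3.3 kcal/mol and eight of ten fall between +2.9 kcal/mol and +3.8 kcal/mol; this step, one of those counted, lies inside that span. For a further step of this class, the estimate of the reaction energy at ωB97M-V/def2-TZVP is the value at M06-2X/def2-TZVP plus 3.3 kcal/mol, usually to within 0.5 kcal/mol (how far that span reaches from its median); that margin is on the change of level alone. This step by the rule: -5.4 kcal/mol plus 3.3 kcal/mol comes to -2.1 kcal/mol; the value computed at ωB97M-V/def2-TZVP is -1.9 kcal/mol, 0.2 kcal/mol away, inside the margin.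

How often such an estimate holds was counted on some computed cases of the class; for further cases it may hold less often.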